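`CO/[CH:2]=[CH:9]/[CH:6]=[CH:8]/C.C[CH:3]=[O:5]`

Note to self on the methoxy/chloro pair. Read the structures first. Both dienes carry a methyl group on C8 at one end, and the other end, C2, carries the group that varies. The methoxy member starts from `C/[CH:8]=[CH:6]/[CH:9]=[CH:2]/OC`, the chloro member from `C/[CH:8]=[CH:6]/[CH:9]=[CH:2]/Cl`. The partner in both is acetaldehyde, `C[CH:3]=[O:5]`, whose carbonyl carbon is C3 and whose oxygen is O5. As drawn, C2-C3 forms and C8-O5 forms. C3-O5 drops to a single bond, C2-C9 and C6-C8 drop to single bonds, and C9-C6 rises to a double bond. The reacting atoms make a ring of six atoms at the transition state, and the shape is exo in both members. The swapped group sits directly on C2, an atom that gains a bond.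

The forecaster reasoned that an electron-poor carbonyl partner would work best with an electron-rich diene. It expected the methoxy group to act as a strong donor through its oxygen lone pair and to lift the occupied frontier orbital of the diene toward the empty orbital of the carbonyl. It thought that the chloro group would leave the diene comparatively electron-poor. The forecaster reasoned that C2 bonding to the carbonyl carbon would weaken the push of the donor. The forecaster concluded that the methoxy member would have the lower barrier, and it guessed a figure for the gap.

Energies are given in electronic energy at ωB97M-V/def2-TZVP//B3LYP-D3(BJ)/def2-SVP in the gas phase, unless something else is named, and a barrier is counted from the separated molecules. On the order of the pair: the blind forecast that the methoxy member would have the lower barrier does not hold: the barrier in electronic energy above the separated molecules at ωB97M-V/def2-TZVP//B3LYP-D3(BJ)/def2-SVP in the gas phase for the methoxy member, 28.3 kcal/mol, is higher than that for the chloro member, 24.8 kcal/mol. As for the size of the gap, the blind forecast of 3.0 kcal/mol for the gap by which the methoxy member would lie below the other, both barriers taken in electronic energy above the separated molecules at ωB97M-V/def2-TZVP//B3LYP-D3(BJ)/def2-SVP in the gas phase, came out 6.5 kcal/mol too large. In the calculation, with chloro in place of methoxy on C2, the barrier in electronic energy above the separated molecules at ωB97M-V/def2-TZVP//B3LYP-D3(BJ)/def2-SVP in the gas phase of the chloro member lies 3.5 kcal/mol below that of the methoxy member.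

Now the two transition states. The charges are IAO charges and the bond orders are of Wiberg's kind, in the IAO basis, at B3LYP-D3(BJ)/def2-SVP. The swapped group stands on C2. The atom to ask about next is that carbon itself, one end of a forming bond. At C2, the charge on C2 at the transition state of the chloro member, -0.17 e, is more negative than that at the transition state of the methoxy member, 0.05 e. Its partner across the forming bond is C3, and there the charge on C3 at the transition state of the chloro member, 0.17 e, is more positive than that at the transition state of the methoxy member, 0.14 e. Beyond those two carbons, the two members are about the same in the mean share of their change in bond order that the two forming bonds have made, the charge on C8, the charge on O5 and the synchronicity, all at the transition state. Where on the path does the saddle point sit? The transition state is central in both members.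

And the end of the step? The reaction energy in electronic energy between the separate, relaxed molecules of the two sides at ωB97M-V/def2-TZVP//B3LYP-D3(BJ)/def2-SVP in the gas phase for the chloro member, -27.9 kcal/mol, is lower than that for the methoxy member, -22.3 kcal/mol. A last look goes back to the barriers: the barrier in electronic energy above the separated molecules at B3LYP-D3(BJ)/def2-SVP in the gas phase for the chloro member, 19.4 kcal/mol, is lower than that for the methoxy member, 23.1 kcal/mol.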